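`CC(=O)[C:1](=[O:3])[CH2:5][C:2](C)=O`

Start with the ring of four atoms at the saddle point, C1, C5, C2 and O3, where the bonds change in this reaction: `CC(=O)[C:1](=[O:3])[CH2:5][C:2](C)=O>>CC(=O)[C:1]([O:3][C:2](C)=O)=[CH2:5]`. This step is classed by the bonds that change in it: a carbon-oxygen bond forms, a carbon-carbon bond breaks, a carbon-carbon single bond becomes a double bond and a carbon-oxygen double bond becomes a single bond; the other members are steps that start from one molecule, taken from two public data sets and computed anew, that share this pattern. In the steps of one class the same bonds change and the same ones share an atom; the members have at most 10 non-hydrogen atoms.

What is the reactant? You have an open chain of six carbons carrying three ketone groups, with a methyl group at each end. Two of those ketone groups flank a methylene carbon, C5, which bears two hydrogens. On one side of C5 stands C1, the carbon of the middle ketone group, double-bonded to O3 and also bearing an acetyl group. On the other side stands C2, the carbon of the end ketone group, with its own oxygen and a methyl group.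

Which bonds change? C2-O3 forms and C2-C5 breaks. C1-C5 rises to a double bond, and C1-O3 drops to a single bond.

What do you have in the product? It is an ester of acetic acid: C2 now bears O3 in place of C5, and O3 links that acetyl unit to C1. C1 bears O3, its acetyl group and a double bond to C5, which is now a methylene end.

Both barriers count from the minimum at the reactant end of the path, at B3LYP-D3(BJ)/def2-SVP in the gas phase, with geometries and harmonic frequencies of that level; in this class one molecule passes through the saddle point. Zero-point energy is what a molecule's vibrations keep at absolute zero; a barrier takes in its change from starting point to saddle point. This step has an electronic barrier of 48.1 kcal/mol; with zero-point energy it stands at 46.9 kcal/mol: a correction of -1.2 kcal/mol. The class is counted over 244 steps: their median correction is -2.4 kcal/mol, and four in five of them fall between -3.3 kcal/mol and -1.3 kcal/mol; the step told here lies over that range. To estimate a further step of this class, take 2.4 kcal/mol off its electronic barrier and expect to be within 1.1 kcal/mol, as for at least four in five counted steps. The rule's answer for this step is 45.7 kcal/mol, the calculated barrier 46.9 kcal/mol; they part by 1.2 kcal/mol: outside the margin.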